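I begin with the ring of atoms in which the bonds change, and I read it from the reaction as drawn: `CC[CH:8]=[N+:9]=[N-:2].COC[C:5]#[CH:1]>>CC[C@H:8]1[N:9]=[N:2][CH:1]=[C:5]1COC`. At the saddle point the reacting atoms form a ring of five atoms: C8, N9, N2, C1 and C5. The step drawn here, read from left to right, is a 1,3-dipolar cycloaddition of a diazo compound to an alkyne. Now I go through what the drawing demands. C8 carries the ethyl group and one hydrogen. C5 carries the methoxymethyl group, and C1 carries one hydrogen. Two bonds form: C8-C5 and N2-C1. C8-N9 drops to a single bond. C5-C1 is drawn triple on the left and double on the right. That is my bond map, and I commit to it.

The saddle point and the minima on both sides were optimised at B3LYP-D3(BJ)/def2-SVP in gas phase. Every other level is a single point on those geometries. So I have three questions. How high is the barrier where the geometry was found? What does each other level do to that number? And what is the reaction energy at each level? I fix the terms before I touch an energy. Unless the sentence names something else, read every energy as electronic energy at B3LYP-D3(BJ)/def2-SVP in the gas phase and every barrier as measured from the separated molecules.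

I take the shifts before the barriers. I start with the step to the other basis set: in electronic energy in the gas phase, the change from B3LYP-D3(BJ)/def2-SVP to B3LYP-D3(BJ)/def2-TZVP//B3LYP-D3(BJ)/def2-SVP raises the barrier, counted from the separated molecules, by 2.2 kcal/mol. Next I take the other functional on the same basis set: in electronic energy in the gas phase, the change from B3LYP-D3(BJ)/def2-SVP to ωB97X-D/def2-SVP//B3LYP-D3(BJ)/def2-SVP raises the barrier, counted from the separated molecules, by 2.9 kcal/mol. Then I take the remaining level: in electronic energy in the gas phase, the change from B3LYP-D3(BJ)/def2-SVP to B3LYP/6-31G(d)//B3LYP-D3(BJ)/def2-SVP raises the barrier, counted from the separated molecules, by 4.8 kcal/mol.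

Now I want the barriers themselves, in that same order. I start where the geometry was found, with a barrier that comes to 10.3 kcal/mol in electronic energy above the separated molecules at B3LYP-D3(BJ)/def2-SVP in the gas phase. With the other basis set, the step has a barrier that comes to 12.5 kcal/mol in electronic energy above the separated molecules at B3LYP-D3(BJ)/def2-TZVP//B3LYP-D3(BJ)/def2-SVP in the gas phase. With the other functional, I write down a barrier that comes to 13.2 kcal/mol in electronic energy above the separated molecules at ωB97X-D/def2-SVP//B3LYP-D3(BJ)/def2-SVP in the gas phase. With the remaining level, I write down a barrier that comes to 15.1 kcal/mol in electronic energy above the separated molecules at B3LYP/6-31G(d)//B3LYP-D3(BJ)/def2-SVP in the gas phase.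

The reaction energies get their own pass, in the same order. Again I start where the geometry was found, with a -58.5 kcal/mol reaction energy in electronic energy between the separate, relaxed molecules of the two sides at B3LYP-D3(BJ)/def2-SVP in the gas phase. The other basis set brings a -52.6 kcal/mol reaction energy in electronic energy between the separate, relaxed molecules of the two sides at B3LYP-D3(BJ)/def2-TZVP//B3LYP-D3(BJ)/def2-SVP in the gas phase. The other functional brings a -64.6 kcal/mol reaction energy in electronic energy between the separate, relaxed molecules of the two sides at ωB97X-D/def2-SVP//B3LYP-D3(BJ)/def2-SVP in the gas phase. The remaining level brings a -54.7 kcal/mol reaction energy in electronic energy between the separate, relaxed molecules of the two sides at B3LYP/6-31G(d)//B3LYP-D3(BJ)/def2-SVP in the gas phase.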